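`COC(=O)[C:6](C#N)=[N+:1]=[N-:9].CO[CH:3]=[CH2:4]`

How far along its path does the saddle point of this step lie, and how does that compare with other steps of its class?

Start with the five atoms that make up the ring of reacting atoms at the saddle point: C6, N1, N9, C4 and C3. They come from two molecules, and the whole reaction as drawn is `COC(=O)[C:6](C#N)=[N+:1]=[N-:9].CO[CH:3]=[CH2:4]>>COC(=O)[C@@:6]1(C#N)[N:1]=[N:9][CH2:4][C@H:3]1OC`. As drawn, from left to right, this step is a 1,3-dipolar cycloaddition of a diazo compound to an alkene.

Take the diazo compound next. C6 is its carbon end, and it carries a methyl ester group and a cyano group and no hydrogen. Two nitrogens run out from C6: N1 in the middle, drawn with a formal positive charge, and N9 at the end, drawn with a formal negative charge.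

Now the alkene, a methyl vinyl ether. Its C3 carries a methoxy group and one hydrogen. Its C4 is a methylene end with two hydrogens and no other group.

With both partners in view, read across the arrow. Two bonds form, and each one joins an end of the diazo chain to an end of the alkene. C6-C3 is a new bond between the two carbons that bear groups. N9-C4 is a new bond between the terminal nitrogen and the methylene end.

Two drawn double bonds change as well. C6-N1 drops to a single bond, and C3-C4 drops to a single bond. Between N1 and N9 the drawing shows a double bond on each side of the arrow, and the formal charges of the diazo unit are gone in the product. No bond breaks as drawn, and no atom is lost.

The product is one molecule with a ring of five atoms, which runs C6, N1, N9, C4, C3 and closes back to C6. In that ring, C6 still bears the ester and cyano groups and has N1 and C3 as its ring neighbours. C3 still bears the methoxy group and stands next to C6, while C4 is a methylene again, now bonded to N9. C6 and C3 are both stereocentres, and the drawing specifies the configuration of each.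

Counted from the complex of the two partners, the energies are electronic, at B3LYP-D3(BJ)/def2-SVP in the gas phase; how far a bond has come is measured by the share made of its change in Wiberg bond order from end to end of the path. The barrier comes to 24.3 kcal/mol, the reaction energy to -7.4 kcal/mol. The saddle point has C6-C3 at 2.31 Å (bond order 0.30) and N9-C4 at 1.99 Å (bond order 0.49). 41%: so far, on the mean, the two forming bonds have come at the saddle point; over 657 steps of the class, computed alike, the median is 34%, and the middle eight tenths run from 27% to 39%: this step lies over the upper end of that span. Up to a reaction energy of -23.3 kcal/mol, their median, these steps make up the more downhill half, with saddle points at a median of 32%; the other half at 37%: in this class the bonds have come less far at the saddle points of the more downhill steps; this step is of the less downhill half. Three classes computed alike, in the order of their median reaction energies, each with that median and with the median of how far the bonds have come at its saddle points: 205 steps of the kind a 1,3-dipolar cycloaddition of a nitrile sulfide to an alkyne: -75.4 kcal/mol, 18%; this step's own class, 657 steps: -23.3 kcal/mol, 34%; 42 steps of the kind a Chugaev elimination: +2.6 kcal/mol, 45%. Eight of ten or more of the steps of this step's class keep within 7 points of its median; allow for as much on a next step of the class; less far the more downhill that next step is. For steps of this kind the more reliable ωB97M-V/def2-TZVP puts the reaction energy about 8 kcal/mol lower than B3LYP-D3(BJ)/def2-SVP does, which would make it about -15 kcal/mol for this step. ωB97M-V/def2-TZVP also gives this step a barrier of 28.4 kcal/mol. At ωB97M-V/def2-TZVP the median reaction energy for this step's class would be about -31 kcal/mol in place of -23.3 kcal/mol. At ωB97M-V/def2-TZVP the median reaction energy for the 1,3-dipolar cycloaddition of a nitrile sulfide to an alkyne would be about -83 kcal/mol in place of -75.4 kcal/mol.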